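Which bonds change in `CS[C:8]([O:1][CH2:7][CH2:6]C)=[S:3]>>C[CH:6]=[CH2:7].CS[C:8](=[O:1])[SH:3]`, and how high is the barrier of this step?

In `CS[C:8]([O:1][CH2:7][CH2:6]C)=[S:3]`, O1 bears a propyl group through its methylene carbon C7, and the neighbouring methylene carbon C6 carries H6 and a methyl group. On its other side O1 is bound to the thiocarbonyl carbon C8, which holds the doubly bonded sulfur S3 and a methylthio group. As drawn, from left to right, this step is a Chugaev elimination.

The H6-S3 bond forms, and the H6-C6 and C7-O1 bonds break. At the saddle point H6, C6, C7, O1, C8 and S3 form a ring of six atoms. In propene, `[CH2:7]=[CH:6]C`, C6-C7 rises to a double bond; in `CS[C:8](=[O:1])[SH:3]`, O1-C8 rises to a double bond, C8-S3 drops to a single bond and S3 bears the former H6.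

Electronic energies in the gas phase, barriers from the reactant at its lowest located minimum; both levels on geometries from B3LYP-D3(BJ)/def2-SVP. At B3LYP-D3(BJ)/def2-SVP this step's barrier is 39.6 kcal/mol, at B3LYP-D3(BJ)/def2-TZVP 38.0 kcal/mol: a move by -1.6 kcal/mol. Of its class 105 steps are computed alike: for them that move has a median of -1.6 kcal/mol, and eight of ten lie between -2.3 kcal/mol and -1.0 kcal/mol: this step lies inside that span. Take the barrier at B3LYP-D3(BJ)/def2-SVP of a next step computed alike and add the median of its class; the barrier at B3LYP-D3(BJ)/def2-TZVP should lie within 0.7 kcal/mol of that: it held in eight of ten or more of these steps. For this step the sum of 39.6 kcal/mol and the median is 38.0 kcal/mol; the barrier at B3LYP-D3(BJ)/def2-TZVP is 38.0 kcal/mol, 0.0 kcal/mol away, within the allowance; without the median the distance is 1.6 kcal/mol. This step belongs to the 105 steps counted.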